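Bonds to make in `C[C:2]#[N+:8][CH2-:1].C[C:5]#[C:7]c1cccc(C#N)c1>>C[C:2]1=[N:8][CH2:1][C:5](C)=[C:7]1c1cccc(C#N)c1`: C2-C7 and C1-C5, both new on the product side. As drawn, from left to right, this step is a 1,3-dipolar cycloaddition of a nitrile ylide to an alkyne.

Nothing has to be cut outright: no atom leaves its partner, and all the atoms of both molecules end up in one product. Left side, the ylide: a methyl group on C2, C2 triply bonded to N8, and N8 singly bonded to C1, a methylene carbon. As drawn, N8 has the formal plus charge and C1 the formal minus charge. Left side, the alkyne: C5 triply bonded to C7, a methyl group on C5, and a benzene ring on C7. That benzene ring has a cyano group meta to C7. Right side: one neutral molecule with a five-membered ring made of C2, N8, C1, C5 and C7, with N8 the sole nitrogen in it. C7-C5 is a double bond in the product, and C2 and N8 are doubly bonded there; C1 is the one saturated ring carbon. Note the pairing as drawn: the methylene carbon C1 bonds to C5, the alkyne carbon with the methyl group, and C2 bonds to C7, the alkyne carbon with the aryl ring. Counting neighbours at the reacting atoms: C2 goes from two to three (its methyl carbon, N8, C7), C7 from two to three (C5, C2, the aryl carbon), C5 from two to three (C7, its methyl carbon, C1), and C1 from three to four (N8, two hydrogens, C5).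

The comparison is of electronic energies in the gas phase; both levels are run on one set of geometries, from B3LYP-D3(BJ)/def2-SVP; reaction energies are differences between the separate, relaxed molecules of the two sides. At B3LYP-D3(BJ)/def2-SVP this step's reaction energy is -90.1 kcal/mol; at ωB97M-V/def2-TZVP it is -95.0 kcal/mol: the reaction energy shifts by -4.9 kcal/mol. Over 296 counted steps of this class, shifts run from -4.5 kcal/mol to -2.2 kcal/mol in eight cases of ten, with a median of -2.9 kcal/mol; among those counted, this step lies under that span. As to a further step of the class, the class's rule gives that step's reaction energy at ωB97M-V/def2-TZVP as the one at B3LYP-D3(BJ)/def2-SVP less 2.9 kcal/mol, give or take 1.6 kcal/mol, as far as that span reaches from the median; the margin tells how well the one level can stand in for the other in this class, not how accurate either is. For this step the rule yields -90.1 kcal/mol less 2.9 kcal/mol, that is -93.0 kcal/mol; at ωB97M-V/def2-TZVP the calculation gives -95.0 kcal/mol; the difference, 2.0 kcal/mol, is outside the margin.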